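The problem as it is set: take `O=[CH:7][NH:6][CH2:2][CH2:8][C:1]#[CH:9]>>[NH:6]=[CH2:2].O=[CH:7][CH:9]=[C:1]=[CH2:8]`. How high is the barrier above the reactant, and which of C7-C9 and C7-N6 is further along at the transition state? The energies at B97-D3/def2-mSVP are electronic energies in the gas phase, each side as the set optimised it, the molecules of a side together as one complex: the energies and the saddle point come from the data set of Grambow, Pattanaik and Green, which checked that the motion of the imaginary mode fits the bonds that change and reports no path followed down from the saddle point. Ours, at B3LYP-D3(BJ)/def2-SVP on the set's geometries, are the bond orders (Wiberg, IAO basis), the IAO charges and any energy named at that level.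

I read the structures. In the reactant the formyl carbon C7 sits on N6. N6 carries the methylene C2, then comes C8, then the alkyne C1 and C9. In the products C7 is bonded to C9. So C7-C9 forms, C7-N6 breaks and C2-C8 breaks. N6-C2 rises to a double bond, and C8-C1 rises to a double bond. C1-C9 drops to a double bond. I count the reacting atoms: C7, N6, C2, C8, C1, C9. That is a ring of six atoms at the transition state.

Now the barrier, before any number. The forecaster reasoned that shifting a carbon group should cost more than shifting a hydrogen. It thought that C7 would have to bind two partners at once, and that the amide would give up its stabilisation. It argued that an empty orbital on the acyl carbon could take up density from the alkyne, which should ease the shift compared with an alkyl group. It also expected bending at C1 to cost energy. The forecaster expected the functional to pull the barrier down somewhat.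

For the geometry, the forecaster pictured C7 between N6 and C9. Both partial bonds should be markedly stretched.

I commit to the energies. The climb comes out as a 50.2 kcal/mol barrier above the reactant. Beside it stands a 26.8 kcal/mol reaction energy. The way back has a reverse barrier above the products' complex that comes to 23.4 kcal/mol. On the height: the blind forecast of 73.0 kcal/mol for the barrier came out 22.8 kcal/mol too high.

Next, the geometry around C7. The saddle point shows lengths of 1.80 Å for C7-C9 and 1.56 Å for C7-N6 and 2.53 Å for C2-C8 at the transition state. For reference, the amide bond is C7-N6 measuring 1.37 Å in the reactant. The blind forecast of 1.95 Å for C7-C9 at the transition state came out 0.15 Å too long, which counts as a hit. As for the breaking bond, the forecast of 1.85 Å for C7-N6 came out 0.29 Å too long.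

Now how far each has come: C7-C9 has made 58% of its change in bond order, and C7-N6 has made 37% of its change in bond order. The third bond I check as well: C2-C8 has made 79% of its change in bond order.

The answer: a barrier of 50.2 kcal/mol above the reactant at B97-D3/def2-mSVP; C7-C9 further along than C7-N6 at the transition state.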